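The forecaster could see the drawn structures, the list of bonds that change, and the method to be used. It could see no energy, no length and no bond order from the calculation.

What do the structures say? The reactant `C/[N:1]=[C:7](/C)[N:3]=[C:9]=O` is an open chain, and the product `C[N:1]1[N:3]2[C:9](=O)[C@:7]21C` is bicyclic. C7-C9 forms and N3-N1 forms. N1 and N3 are both bonded to C7, and C7 and C9 are both bonded to N3. So each new bond closes a ring of three atoms, and the two rings share one edge. The reacting atoms make a ring of four atoms at the transition state. The methyl groups sit on N1 and on C7, and the carbonyl oxygen sits on C9.

Where on the path would the saddle point lie? The forecaster reasoned that the two small fused rings and the lost double bonds would make the product very costly. It thought that neither the methyl groups nor the carbonyl group would help. The forecaster concluded that the reaction should run strongly uphill, and that the transition state should therefore be late and look like the product.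

How long would the new bonds be at that point? The forecaster reasoned that both pairs of atoms would start close, being one atom apart in the chain. It expected both contacts to be already short at the saddle point, with the nitrogen-nitrogen contact expected to be the shorter of the two.

How high would the barrier be? The forecaster argued that the cost of the product should be paid almost entirely before the crossing. It expected a value above that of an ordinary pericyclic reaction.

Now the geometry of the calculation. The saddle point found has a single imaginary frequency of 638i cm-1, and its two new contacts come out as 1.53 Å for C7-C9 and 2.04 Å for N3-N1 at the transition state. At the far end the calculation gives C7-C9 at 1.47 Å at the product end of the path and N3-N1 at 1.49 Å.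

How far have the bonds changed? A word on the measures: the bond orders are of Wiberg's kind, in the IAO basis and the charges are IAO charges, at B3LYP-D3(BJ)/def2-SVP. By these measures C7-C9 stands at 84% of its change in bond order at the transition state, while N3-N1 stands at 46% of its change in bond order. On the sequence, along the path N3-N1 lags behind C7-C9, and the path runs in one stage.

Then the energies, whose convention comes first: barriers are counted from the minimum at the reactant end of the path; unless something else is named they are given in electronic energy, in the gas phase, at ωB97M-V/def2-TZVP//B3LYP-D3(BJ)/def2-SVP. The calculation gives a barrier of 94.0 kcal/mol in electronic energy above the minimum at the reactant end of the path at ωB97M-V/def2-TZVP//B3LYP-D3(BJ)/def2-SVP in the gas phase. For the whole step it gives a reaction energy of 76.0 kcal/mol in electronic energy between the minima at the two ends of the path at ωB97M-V/def2-TZVP//B3LYP-D3(BJ)/def2-SVP in the gas phase.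

The verdicts come item by item. On the position of the saddle point: the blind forecast that the transition state would be late holds: the saddle point is late. On the carbon-carbon contact: the blind forecast of 2.00 Å for C7-C9 at the transition state came out 0.47 Å too long. On the nitrogen-nitrogen contact: the forecast of 1.85 Å for N3-N1 came out 0.19 Å too short. On the height: the blind forecast of 62.0 kcal/mol for the barrier in electronic energy above the minimum at the reactant end of the path at ωB97M-V/def2-TZVP//B3LYP-D3(BJ)/def2-SVP in the gas phase came out 32.0 kcal/mol too low.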